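`Br[c:5]1[cH:2][cH:6]o[cH:8]1.CS(=O)(=O)[C:4](C)=[CH2:7]`

Look first at what the drawings show you. The bromofuran `Br[c:5]1[cH:2][cH:6]o[cH:8]1` has its bromine on C5, and the ring carbons C6 and C8 flank the oxygen. Across from it stands an alkene with a methylene end, C7, and a second end, C4, that carries a methyl group and a further group. In `[CH2:7]=[C:4](C)S(C)(=O)=O` that group is methylsulfonyl, in `[CH2:7]=[C:4](C)C=O` it is formyl, and nothing else differs. Which bonds must form? C6-C4 and C8-C7. The group that varies stands right on an atom that gains a bond.

What might you make of that from the structures alone? The forecaster reasoned that conjugation of the formyl group with the alkene would lower the empty orbital of C4 and C7 very effectively. It thought the methylsulfonyl group would activate mainly by induction through the sulfur. The forecaster judged that weaker than true conjugation. The forecaster concluded that the formyl member would have the lower barrier, and it judged the size of that gap as well.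

Energies are given in electronic energy at ωB97M-V/def2-TZVP//B3LYP-D3(BJ)/def2-SVP in the gas phase, unless something else is named, and a barrier is counted from the separated molecules. The blind forecast that the formyl member would have the lower barrier does not hold: the barrier in electronic energy above the separated molecules at ωB97M-V/def2-TZVP//B3LYP-D3(BJ)/def2-SVP in the gas phase for the formyl member, 20.0 kcal/mol, is higher than that for the methylsulfonyl member, 15.4 kcal/mol. As for the size of the gap, the blind forecast of 3.0 kcal/mol for the gap by which the formyl member would lie below the other, both barriers taken in electronic energy above the separated molecules at ωB97M-V/def2-TZVP//B3LYP-D3(BJ)/def2-SVP in the gas phase, came out 7.6 kcal/mol too large. Put as one difference, the barrier in electronic energy above the separated molecules at ωB97M-V/def2-TZVP//B3LYP-D3(BJ)/def2-SVP in the gas phase of the methylsulfonyl member lies 4.6 kcal/mol below that of the formyl member.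

Now go to the transition states. The reacting atoms form a ring of six atoms in each, endo in both, with the formyl member also s-cis. One convention before you read any bond or charge: the charges are IAO charges and the bond orders are of Wiberg's kind, in the IAO basis, at B3LYP-D3(BJ)/def2-SVP. Take the two forming bonds, beginning from the atom that carries the group. How do C6-C4 and C8-C7 stand against each other in the formyl member? At the transition state of the formyl member, C8-C7 is further along than C6-C4. How evenly do the bonds change in the two members? The synchronicity at the transition state of the formyl member, 0.54, is smaller than that at the transition state of the methylsulfonyl member, 0.85. What about the overall progress and the two furan carbons C6 and C8? The two members are about the same in the mean share of their change in bond order that the two forming bonds have made, the charge on C6 and the charge on C8, all at the transition state. Where on the path does the saddle point lie? The transition state is central in both members. Where does each step end? The reaction energy in electronic energy between the separate, relaxed molecules of the two sides at ωB97M-V/def2-TZVP//B3LYP-D3(BJ)/def2-SVP in the gas phase for the methylsulfonyl member, -17.4 kcal/mol, is lower than that for the formyl member, -12.2 kcal/mol. The barrier in electronic energy above the separated molecules at B3LYP-D3(BJ)/def2-SVP in the gas phase for the methylsulfonyl member, 9.7 kcal/mol, is lower than that for the formyl member, 14.0 kcal/mol.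

Now turn to the alkene carbons, starting with the one that carries the group. The charge on C4 at the transition state of the methylsulfonyl member, -0.26 e, is more negative than that at the transition state of the formyl member, -0.07 e. And at the methylene end? The charge on C7 at the transition state of the formyl member, -0.24 e, is more positive than that at the transition state of the methylsulfonyl member, -0.29 e. Does the barrier go with the charge on C7 in this pair?

In this pair the lower barrier in electronic energy above the separated molecules at ωB97M-V/def2-TZVP//B3LYP-D3(BJ)/def2-SVP in the gas phase goes with the more negative charge on C7 at the transition state.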